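The tetrazole `COc1ccc(-[c:4]2[n:2][n:6][n:9](C)[n:7]2)cc1` carries two substituents on its five-membered ring: a methyl group on N9 and an aryl group on C4, and that aryl ring bears a methoxy group para to C4. Both substituted ring atoms are reacting atoms. Between them lie N2 and N6 along one path round the ring, and N7 along the other. In the labelled reaction, `COc1ccc(-[c:4]2[n:2][n:6][n:9](C)[n:7]2)cc1>>COc1ccc([C:4]#[N+:7][N-:9]C)cc1.[N:2]#[N:6]`, C4-N2 breaks and N9-N6 breaks, so N2 and N6 leave the ring as dinitrogen, `N#N`. The three remaining ring atoms stay in the open chain of `C[N-:9][N+:7]#[C:4]c1ccc(OC)cc1`, which keeps the aryl group on C4 and the methyl group on N9. As drawn, C4 and N7 are joined there by a triple bond, N7 carries a formal positive charge and N9 a formal negative one. The step drawn here, read from left to right, is a loss of dinitrogen from a 2,5-disubstituted tetrazole to a nitrile imine.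

The discussion here concerns this one saddle point alone. How high does it lie above the tetrazole, and how far does that number differ from one level to another? The saddle point and the minima on both sides were optimised at B3LYP-D3(BJ)/def2-SVP, and each further level is a single point on those geometries. The level is B3LYP-D3(BJ)/def2-SVP in the gas phase and the energies are given in electronic energy, unless something else is named; a barrier is counted from the reactant at its lowest located minimum. The calculation finds a 44.0 kcal/mol barrier in electronic energy above the reactant at its lowest located minimum at B3LYP-D3(BJ)/def2-SVP in the gas phase. Keeping the basis set, the first single point gives a 44.2 kcal/mol barrier in electronic energy above the reactant at its lowest located minimum at B3LYP/def2-SVP//B3LYP-D3(BJ)/def2-SVP in the gas phase. With a change of basis set, the second single point gives a 42.4 kcal/mol barrier in electronic energy above the reactant at its lowest located minimum at B3LYP-D3(BJ)/6-31G(d)//B3LYP-D3(BJ)/def2-SVP in the gas phase.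

Now the two ends of the step, the tetrazole on one side and the nitrile imine with dinitrogen on the other. Between them the calculation places a 27.8 kcal/mol reaction energy in electronic energy between the separate, relaxed molecules of the two sides at B3LYP-D3(BJ)/def2-SVP in the gas phase. The first single point comes to a 24.0 kcal/mol reaction energy in electronic energy between the separate, relaxed molecules of the two sides at B3LYP/def2-SVP//B3LYP-D3(BJ)/def2-SVP in the gas phase. The second arrives at a 28.2 kcal/mol reaction energy in electronic energy between the separate, relaxed molecules of the two sides at B3LYP-D3(BJ)/6-31G(d)//B3LYP-D3(BJ)/def2-SVP in the gas phase.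

How large is each shift of the barrier against the level of the geometry? The dispersion term comes first, then the basis set. At B3LYP-D3(BJ)/def2-SVP, in electronic energy, the D3(BJ) dispersion term moves the barrier, counted from the reactant at its lowest located minimum, by 0.2 kcal/mol, which counts as about the same. For the basis set, going from B3LYP-D3(BJ)/def2-SVP to B3LYP-D3(BJ)/6-31G(d)//B3LYP-D3(BJ)/def2-SVP, in electronic energy in the gas phase, lowers the barrier, counted from the reactant at its lowest located minimum, by 1.6 kcal/mol.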